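`CC(C)[SiH2:8][C:5](C)=[O:6]`

Si8-O6 forms in the reaction `CC(C)[SiH2:8][C:5](C)=[O:6]>>CC(C)[SiH2:8][O:6][C:5]C`. In the same step Si8-C5 breaks.

The step drawn here, read from left to right, is a 1,2-shift of silicon from carbon to oxygen in an acylsilane.

What stands on the left? The reactant `C[C:5](=[O:6])[SiH2:8]C(C)C` is an acylsilane. C5 is its carbonyl carbon, joined to O6 by a double bond and bearing a methyl group and Si8. Si8 also bears two hydrogens and an isopropyl group.

What stands on the right? The product `C[C:5][O:6][SiH2:8]C(C)C` is a siloxycarbene. O6 bridges Si8 and C5, and C5-O6 drops to a single bond.

What does the drawing leave at the reacting atoms? C5 is the carbene centre, with two neighbours, O6 and its methyl group, where the reactant gave it three. O6 has two neighbours, where the reactant gave it one.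

Electronic energies in the gas phase are used throughout; reaction energies are differences between the reactant and the product, each at its lowest located minimum; the two levels differ in how the energy is computed, not in the structures: the geometries are those of B3LYP-D3(BJ)/def2-SVP.

At B3LYP/def2-SVP this step's reaction energy is 31.9 kcal/mol; at B3LYP-D3(BJ)/def2-SVP it is 33.2 kcal/mol: a shift of +1.3 kcal/mol.

In this class, with 105 steps counted, the median shift is +1.8 kcal/mol and eight of ten fall between +0.9 kcal/mol and +2.8 kcal/mol; among those counted, this step lies inside that span.

With a further step of this class in hand, the reaction energy at B3LYP-D3(BJ)/def2-SVP is estimated as the one at B3LYP/def2-SVP plus 1.8 kcal/mol, with a margin of 1.0 kcal/mol (how far that span reaches from its median); it is the shift's spread that the margin measures: how near either level comes to the true value is another matter.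

On this step: 31.9 kcal/mol plus 1.8 kcal/mol gives 33.7 kcal/mol; the calculation at B3LYP-D3(BJ)/def2-SVP has 33.2 kcal/mol; the difference, 0.5 kcal/mol, is inside the margin.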